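`C[O:9][CH:3]1O[O:1][CH:6]1O`

A methoxy group, through its oxygen O9, sits on C3, a hydroxyl group sits on the neighbouring carbon C6, and each of these two carbons carries one hydrogen; the step as drawn is `C[O:9][CH:3]1O[O:1][CH:6]1O>>C[O:9][CH:6](O)[CH:3]1O[O:1]1`. In this step two carbon-oxygen bonds form and two carbon-oxygen bonds break; the steps of its class, steps that start from one molecule, taken from two public data sets and computed anew, all share this pattern of bonds between the same elements. In the steps of one class the same bonds change and the same ones share an atom; the members have at most 9 non-hydrogen atoms. The reactant `C[O:9][CH:3]1O[O:1][CH:6]1O` is a dioxetane, a four-membered ring in which C3 and C6 are joined to each other and to the two oxygens of a peroxide link. The ring closes through an oxygen-oxygen bond: C6 holds O1, and C3 holds the second ring oxygen, which carries no label. Four bonds change, all of them to C3 or C6. On one side, C3-O9 breaks and C6-O9 forms, which places the methoxy group on C6. On the other, C6-O1 breaks and C3-O1 forms. At the saddle point C3, O1, C6 and O9 form a ring of four atoms. The product `C[O:9][CH:6](O)[CH:3]1O[O:1]1` has a new three-membered ring, a dioxirane of C3 and the two oxygens; C6 stands outside it with the methoxy group, the hydroxyl group and its hydrogen. Gas phase, electronic energies, barriers from the minimum at the reactant end of the path; the geometries come from B3LYP-D3(BJ)/def2-SVP. From B3LYP/def2-SVP to B3LYP-D3(BJ)/def2-SVP this step's barrier goes from 69.3 kcal/mol to 69.2 kcal/mol: by -0.1 kcal/mol. Over 127 steps of the class, computed alike, that change has a median of -0.3 kcal/mol; its middle eight tenths run from -0.6 kcal/mol to 0.0 kcal/mol: this step lies inside that span. In the median the class hardly moves, by -0.3 kcal/mol: what matters is the allowance; take the barrier at B3LYP/def2-SVP of a next step computed alike and add the median of its class; the barrier at B3LYP-D3(BJ)/def2-SVP should lie within 0.3 kcal/mol of that: in the class itself that held for eight of ten or more of the steps. This step's own barriers, 69.3 kcal/mol at B3LYP/def2-SVP and 69.2 kcal/mol at B3LYP-D3(BJ)/def2-SVP, differ by 0.1 kcal/mol; the class's median added gives a sum of 69.0 kcal/mol, 0.2 kcal/mol away: within the allowance; here the barrier at B3LYP/def2-SVP taken as it is lies nearer than the sum. This step is one of the 127 steps counted.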